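`C=[CH:6][N@@H+:1](C)[O-:3]`

Let us start at the board with the bonds. C6-O3 forms and N1-C6 breaks, and the vinyl carbon C6 passes from nitrogen to the oxide oxygen beside it. We draw it for the methyl member as `C=[CH:6][N@@H+:1](C)[O-:3]>>C=[CH:6][O:3][NH:1]C`, and for the hydroxy member as `C=[CH:6][N@@H+:1](O)[O-:3]>>C=[CH:6][O:3][NH:1]O`.

What do we change between the two drawings? Only the group on N1: a methyl group in `C=[CH:6][N@@H+:1](C)[O-:3]`, a hydroxy group in `C=[CH:6][N@H+:1]([O-:3])O`. That group sits directly on a reacting atom, the nitrogen that gives up its bond to C6 and that also holds O3. It touches neither C6 nor O3 itself.

We write the open questions on the side of the board. How high is each barrier? How does the departing nitrogen look at each saddle point? How evenly do the two bonds change? Where does each step end?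

For the energies we fix our convention: barriers are counted from the minimum at the reactant end of the path; unless something else is named they are given in electronic energy, in the gas phase, at ωB97M-V/def2-TZVP//B3LYP-D3(BJ)/def2-SVP. With that settled, from the methyl member to the hydroxy member the barrier in electronic energy above the minimum at the reactant end of the path at ωB97M-V/def2-TZVP//B3LYP-D3(BJ)/def2-SVP in the gas phase goes up by 8.4 kcal/mol, from 31.4 kcal/mol to 39.8 kcal/mol.

Now we go to the two transition states, and for these we need a second convention: bond orders are Wiberg bond orders in the IAO basis and charges are IAO charges, at B3LYP-D3(BJ)/def2-SVP. The varied group stands on N1. The bond we ask about now is N1-C6, set against its partner C6-O3. In the methyl case, C6-O3 is further along than N1-C6 at the transition state of the methyl member. Turning to the other drawing, at the transition state of the hydroxy member, N1-C6 is less advanced than C6-O3. As to the place of the saddle point on the path, the transition state is early in both members.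

How evenly do the two bonds move in each case? The computed bond orders say that the synchronicity at the transition state of the hydroxy member, 0.53, is smaller than that at the transition state of the methyl member, 0.73.

Next we look at the atom that carries the change. What charge does the nitrogen hold at the saddle point? Here the charge on N1 at the transition state of the methyl member, 0.02 e, is more negative than that at the transition state of the hydroxy member, 0.22 e. For the oxygen next to it, the methyl member shows a charge of -0.45 e on O3 at the transition state of the methyl member, and the hydroxy member shows a charge of -0.43 e on O3 at the transition state of the hydroxy member. For the remaining descriptors, the two members are about the same in the mean share of their change in bond order that the two forming and breaking bonds have made and the charge on C6, all at the transition state.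

One question is still on the board: where does each step end? The products are `C=CONC` and `C=CONO`, and between the end points of the two paths, the reaction energy in electronic energy between the minima at the two ends of the path at ωB97M-V/def2-TZVP//B3LYP-D3(BJ)/def2-SVP in the gas phase for the methyl member, -21.8 kcal/mol, is lower than that for the hydroxy member, -14.0 kcal/mol.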